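`CC(C)[N:2]=[N+:7]=[N-:5].NC(=O)[CH:3]=[CH2:8]`

Student: If I quote a barrier for this cycloaddition, how far does the number depend on the level I name?

Tutor: Start with the ring of atoms in which the bonds change. At the saddle point the reacting atoms N2, N7, N5, C3 and C8 form a ring of five. Three of them come from the azide `CC(C)[N:2]=[N+:7]=[N-:5]`, where N2 carries the isopropyl group and N5 is the terminal nitrogen. The other two come from the alkene `NC(=O)[CH:3]=[CH2:8]`, where C3 bears the amide group and C8 is the methylene end. Two bonds form, N2-C8 and N5-C3. C8-C3 and N2-N7 each drop to a single bond. The outcome is `CC(C)[N:2]1[N:7]=[N:5][C@H:3](C(N)=O)[CH2:8]1`, in which the methylene carbon sits next to the nitrogen with the isopropyl group. At the saddle point the amide carbonyl group is s-cis to the reacting C8-C3 double bond.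

The saddle point and the minima on both sides were optimised once, at B3LYP-D3(BJ)/def2-SVP, and each other level is a single point on those geometries. Two questions are open. How high is the barrier at each level? By how much does each level differ from the geometry's own?

A convention comes before any energy: barriers are counted from the separated molecules; unless something else is named they are given in electronic energy, in the gas phase, at B3LYP-D3(BJ)/def2-SVP.

For the heights, on the geometries optimised at B3LYP-D3(BJ)/def2-SVP, the saddle point's and those of the minima on both sides, the barrier in electronic energy above the separated molecules in the gas phase comes to 7.3 kcal/mol at B3LYP-D3(BJ)/def2-SVP, 14.9 kcal/mol at B3LYP/def2-SVP, 6.7 kcal/mol at PBE0-D3(BJ)/def2-SVP, 13.4 kcal/mol at ωB97M-V/def2-TZVP, 10.7 kcal/mol at ωB97X-D/def2-SVP and 15.5 kcal/mol at ωB97X-D/def2-TZVP.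

What part of the geometry's own value belongs to the dispersion term? Here at B3LYP-D3(BJ)/def2-SVP, in electronic energy, the D3(BJ) dispersion term lowers the barrier, counted from the separated molecules, by 7.6 kcal/mol.

Now the shifts against the geometry's own level, one level name after another. With the second hybrid in the same basis set, in electronic energy in the gas phase, the change from B3LYP-D3(BJ)/def2-SVP to PBE0-D3(BJ)/def2-SVP//B3LYP-D3(BJ)/def2-SVP moves the barrier, counted from the separated molecules, by 0.6 kcal/mol, which counts as about the same. Next, in electronic energy in the gas phase, the change from B3LYP-D3(BJ)/def2-SVP to ωB97X-D/def2-SVP//B3LYP-D3(BJ)/def2-SVP raises the barrier, counted from the separated molecules, by 3.5 kcal/mol. With that name's other basis set, in electronic energy in the gas phase, the change from B3LYP-D3(BJ)/def2-SVP to ωB97X-D/def2-TZVP//B3LYP-D3(BJ)/def2-SVP raises the barrier, counted from the separated molecules, by 8.3 kcal/mol. For the remaining level, in electronic energy in the gas phase, the change from B3LYP-D3(BJ)/def2-SVP to ωB97M-V/def2-TZVP//B3LYP-D3(BJ)/def2-SVP raises the barrier, counted from the separated molecules, by 6.1 kcal/mol.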